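Here is the step for today; look hard at it before you read on: `CCC[N@@H+:2](CC(=O)Nc1nsc2ccccc12)[C@@:8](Oc1ccccc1)(OC(C)(C)C)[O-:6].c1c[c:9](=[O:10])[nH:3]cc1>>c1(O[C@@:8]([N:2](CC(Nc2nsc3c2cccc3)=O)CCC)([OH:6])OC(C)(C)C)ccccc1.[n:3]1[c:9]([OH:10])cccc1`.

The forecaster's first thought on seeing these structures was that the pyridone should bridge two sites at once. Which two sites? You can read them off yourself. The substrate carries a positive charge on N2, which holds H2, and a negative charge on O6, which sits on C8. Besides N2 and O6, C8 bears a phenoxy group and a tert-butoxy group. The pyridone has H3 on its ring nitrogen N3, and the neighbouring C9 bears O10. In the products the former H3 sits on O6 and the former H2 sits on O10, while N2 and N3 bear no hydrogen. So two bonds break, N2-H2 and N3-H3, and two form, O6-H3 and H2-O10.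

What would you make of that with no computer at hand? The forecaster expected N3 to hand H3 to O6 and expected O10 to take H2 from N2. The forecaster reasoned that separated charges should be costly in the gas phase. It reasoned that neutralising them should release much energy. The alkoxide oxygen was thought to be a very strong base. It should hold H3 in a short and strong contact in the reactants and should stretch N3-H3 beforehand. H2 should likewise sit close against O10. The forecaster expected the barrier to be set mainly by moving H3 across a compressed distance between nitrogen and oxygen. The forecaster concluded that a strongly downhill step should have an early transition state. There H3 should sit near the middle of its transfer and slightly closer to N3 than to O6.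

Now for the calculation.

The change drawn is a proton relay through 2-pyridone which converts a zwitterionic tetrahedral adduct into the neutral one.

OrbMol v2 (a neural network potential) supplied energies and structures.

From here on, energies are gas-phase electronic energy, measured from the minimum on the reactant side; at the reactant end the molecules form one complex.

How high is the climb? The calculation shows a 7.8 kcal/mol barrier. The blind forecast of 4.0 kcal/mol for the barrier was 3.8 kcal/mol too low. The barrier starts from a single conformer and arrangement of the partners, and a lower one is not ruled out.

Turn to the saddle point, and take H2. The reactants have N2-H2 measuring 1.05 Å at the path's reactant end, and the saddle point has an N2-H2 distance of 1.37 Å at the saddle. On the oxygen side of H2, the saddle point has H2-O10 of length 1.15 Å in the transition structure, and the product has H2-O10 of length 1.00 Å at the product end of the path.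

How far have the bonds changed? Wiberg bond orders are those of GFN2-xTB. For H2, the optimised saddle point shows a bond order of 0.34 for N2-H2 at the saddle point and a bond order of 0.52 for H2-O10. For H3, it has a bond order of 0.53 for N3-H3 and a bond order of 0.35 for O6-H3. And the two bonds to carbon? There you find a bond order of 1.18 for C8-O6 and a bond order of 1.29 for O10-C9.

Then the distances around H3. The reactants have N3-H3 of length 1.04 Å in the path's first minimum, and the saddle point has N3-H3 at 1.20 Å in the transition state. The guess of 1.20 Å for N3-H3 proved right to the printed digit.

What about the oxygen side of H3? The product has O6-H3 at 1.00 Å at the product end, and the saddle point has an O6-H3 length of 1.28 Å at the saddle point. The forecast of 1.32 Å for O6-H3 ended up 0.04 Å too long. The potential approximates ωB97M-V in def2-TZVPD. A correction fitted to DFT on steps of this kind lowered the energy of the saddle point by three tenths of a kcal/mol. Zero-point energy is missing from the electronic energies, while a hydrogen moves in this step.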